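Look at what sits on the reacting atoms of this step: `C[O:1]/[C:5](C)=N\[CH:4]=[C:9](/C)O>>C[O:1][C:9](C)(O)[CH:4]1N=[C:5]1C`. Sorted by what happens to the bonds, this step stands with steps that start from one molecule, from a public data set, recomputed at one level, in which likewise a carbon-carbon bond forms, a carbon-oxygen bond forms, a carbon-oxygen bond breaks and a carbon-carbon double bond becomes a single bond. For the class it counts which bonds change and which of them share an atom, nothing else in the molecule; no member has more than 10 non-hydrogen atoms.

Read the reactant along its chain with me. What does C5 carry? It has a methyl group, a methoxy group whose oxygen is O1, and a double bond to the one nitrogen of the molecule. That nitrogen is joined by a single bond to C4, a carbon with one hydrogen, and C4 has a double bond to C9. And C9? It carries a methyl group and a hydroxyl group.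

Which bonds change? Compare the two drawings and you find four. C5-C4 forms, and this closes a ring through the nitrogen. C9-O1 forms, C5-O1 breaks, and C9-C4 drops to a single bond, all in the same step. At the saddle point, the reacting atoms C5, C4, C9 and O1 form a ring of four atoms.

What is new in the product? You now have a three-membered ring of C4, C5 and the nitrogen. C5 bears the methyl group, C4 bears its hydrogen and C9, and C9 bears methyl, hydroxyl and methoxy groups.

In this class one molecule passes through the saddle point; its barriers here are measured from the minimum at the reactant end of the path, at B3LYP-D3(BJ)/def2-SVP, gas phase, on that level's own geometries and harmonic frequencies. The energy that vibrations keep at absolute zero, the zero-point energy, differs between starting point and saddle point: that difference is added to the electronic barrier. This step's barrier is 73.6 kcal/mol in electronic energy and 71.4 kcal/mol with zero-point energy: a correction of -2.2 kcal/mol. 120 steps counted for the class: a median correction of -2.5 kcal/mol, four in five between -3.4 kcal/mol and -1.7 kcal/mol; this step's correction lies inside that range. Taking 2.5 kcal/mol off the electronic barrier of each of these steps gave the one with zero-point energy to within 0.9 kcal/mol in at least four cases in five: the margin to keep. Here: 73.6 kcal/mol less 2.5 kcal/mol leaves 71.1 kcal/mol, against 71.4 kcal/mol computed: 0.3 kcal/mol apart, inside the margin.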